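How high is the barrier of the step `CC(C)/[C:1](=[CH:4]/[CH-:9][N+:5]#[C:3]C)[CH3:6]>>CC(C)[C:1](/[CH:4]=[CH:9]\[N:5]=[CH:3]\C)=[CH2:6]`, and how far does that number differ from one level of theory to the next?

On the left, C3 carries a methyl group and is triple-bonded to N5, which bears a formal positive charge. N5 is joined to C9, which bears a formal negative charge, and C9 is joined to C4. C4 is double-bonded to C1, and C1 carries an isopropyl group and the methyl carbon C6, which holds H6. On the right, the former H6 stands on C3, and C6 has become a methylene end. The step drawn here, read from left to right, is a [1,6] shift of hydrogen from a methyl group, cis to the dipole on the far carbon of the vinyl group, to the nitrile carbon of a C-vinyl nitrile ylide, giving a 2-azatriene. H6-C3 forms and H6-C6 breaks. In the same step, C6-C1 rises to a double bond, C1-C4 drops to a single bond, C4-C9 rises to a double bond and C3-N5 drops from a triple to a double bond.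

The saddle point and the minima on both sides were optimised at B3LYP-D3(BJ)/def2-SVP in the gas phase, and every other level here is a single point on those geometries. How high is the barrier at the geometry's own level? What do the other levels give for this saddle point, and how large is each shift? Energies are given in electronic energy at B3LYP-D3(BJ)/def2-SVP in the gas phase and a barrier is counted from the reactant at its lowest located minimum, unless something else is named. The step has a barrier of 12.9 kcal/mol above the reactant at its lowest located minimum, in electronic energy at B3LYP-D3(BJ)/def2-SVP in the gas phase.

Now the single points. With the dispersion term removed, the calculation gives a barrier of 15.5 kcal/mol above the reactant at its lowest located minimum, in electronic energy at B3LYP/def2-SVP//B3LYP-D3(BJ)/def2-SVP in the gas phase. A change of basis set gives a barrier of 12.8 kcal/mol above the reactant at its lowest located minimum, in electronic energy at B3LYP-D3(BJ)/6-31G(d)//B3LYP-D3(BJ)/def2-SVP in the gas phase. A second functional on that basis set yields a barrier of 14.6 kcal/mol above the reactant at its lowest located minimum, in electronic energy at M06-2X/6-31G(d)//B3LYP-D3(BJ)/def2-SVP in the gas phase. The last single point pairs a third functional with the basis set of the optimisation and comes to a barrier of 11.3 kcal/mol above the reactant at its lowest located minimum, in electronic energy at PBE0-D3(BJ)/def2-SVP//B3LYP-D3(BJ)/def2-SVP in the gas phase.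

What lies between the two minima at each level? The geometry's own level has a reaction energy that comes to -22.5 kcal/mol between the reactant and the product, each at its lowest located minimum, in electronic energy at B3LYP-D3(BJ)/def2-SVP in the gas phase. With the dispersion term removed, the step shows a reaction energy that comes to -20.9 kcal/mol between the reactant and the product, each at its lowest located minimum, in electronic energy at B3LYP/def2-SVP//B3LYP-D3(BJ)/def2-SVP in the gas phase. The change of basis set brings a reaction energy that comes to -23.9 kcal/mol between the reactant and the product, each at its lowest located minimum, in electronic energy at B3LYP-D3(BJ)/6-31G(d)//B3LYP-D3(BJ)/def2-SVP in the gas phase. The second functional yields a reaction energy that comes to -25.9 kcal/mol between the reactant and the product, each at its lowest located minimum, in electronic energy at M06-2X/6-31G(d)//B3LYP-D3(BJ)/def2-SVP in the gas phase. The third has a reaction energy that comes to -22.1 kcal/mol between the reactant and the product, each at its lowest located minimum, in electronic energy at PBE0-D3(BJ)/def2-SVP//B3LYP-D3(BJ)/def2-SVP in the gas phase.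

What remains is the size of each shift in the barrier, taken in the same order. The dispersion term comes up for the opening answer. At B3LYP-D3(BJ)/def2-SVP, in electronic energy, the D3(BJ) dispersion term lowers the barrier, counted from the reactant at its lowest located minimum, by 2.6 kcal/mol. Now the basis set. With B3LYP-D3(BJ)/def2-SVP as the reference, B3LYP-D3(BJ)/6-31G(d)//B3LYP-D3(BJ)/def2-SVP moves the barrier, counted from the reactant at its lowest located minimum, by no more than 0.1 kcal/mol, in electronic energy in the gas phase: the two values count as about the same. Next comes the second functional. With B3LYP-D3(BJ)/def2-SVP as the reference, M06-2X/6-31G(d)//B3LYP-D3(BJ)/def2-SVP gives a barrier, counted from the reactant at its lowest located minimum, that is 1.7 kcal/mol higher, in electronic energy in the gas phase. The third functional closes the answer. With B3LYP-D3(BJ)/def2-SVP as the reference, PBE0-D3(BJ)/def2-SVP//B3LYP-D3(BJ)/def2-SVP gives a barrier, counted from the reactant at its lowest located minimum, that is 1.6 kcal/mol lower, in electronic energy in the gas phase.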